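The bonds to be made and broken can be read from the labelled reaction `F[C:9][Cl:8].O=[N+]([O-])c1ccc([SiH3:7])cc1>>O=[N+]([O-])c1ccc([SiH2:7][C@H:9](F)[Cl:8])cc1`: C9-Si7 and C9-H7 form, and Si7-H7 breaks. The step drawn here, read from left to right, is an insertion of a singlet carbene into the Si-H bond of a hydrosilane. On the left, C9 carries one fluorine and one chlorine atom, and Si7 carries three hydrogens and a benzene ring with a nitro group at the opposite ring position. On the right, C9 carries four substituents, namely Si7, the former H7, fluorine and chlorine, while Si7 keeps its ring and two hydrogens. As drawn, H7 moves from Si7 to C9 in the same step. How high is the saddle point between the two sides? From which starting point is that height counted, and how far does the number move when the level of theory or the medium is changed?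

Here the level is ωB97M-V/def2-TZVP//B3LYP-D3(BJ)/def2-SVP in the gas phase, energies are told in electronic energy and a barrier is measured from the separated molecules, save where something else is named. For this saddle point the calculation gives a barrier that comes to 12.1 kcal/mol above the separated molecules, in electronic energy at ωB97M-V/def2-TZVP//B3LYP-D3(BJ)/def2-SVP in the gas phase. A second starting point lies on the path itself: the two partners form a complex at the reactant end, and from that minimum the same saddle point carries a barrier that comes to 13.6 kcal/mol above the complex of the two partners, in electronic energy at ωB97M-V/def2-TZVP//B3LYP-D3(BJ)/def2-SVP in the gas phase. How far apart do the two zeros lie at the level of the geometry? Counted from the complex of the two partners the barrier in electronic energy at B3LYP-D3(BJ)/def2-SVP in the gas phase is 3.5 kcal/mol higher than counted from the separated molecules. Keep basis-set superposition in mind: with a double-zeta basis, partners that sit close use each other's basis functions, so the complex and the saddle point both come out a few kcal/mol too low relative to the separated molecules.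

The next question concerns the method. What happens to the height of one saddle point when only the level of theory changes? Keeping the structures of the saddle point and of the minima on both sides as B3LYP-D3(BJ)/def2-SVP gave them, the barrier in electronic energy above the separated molecules in the gas phase is 4.4 kcal/mol at B3LYP-D3(BJ)/def2-SVP, 7.3 kcal/mol at B3LYP-D3(BJ)/6-31G(d), 8.2 kcal/mol at M06-2X/6-311+G(d,p), 10.0 kcal/mol at ωB97X-D/6-311+G(d,p) and 12.1 kcal/mol at ωB97M-V/def2-TZVP. Three of these values can also be read as shifts against the level that produced the structures. For the same functional with another basis set, with B3LYP-D3(BJ)/def2-SVP as the reference, B3LYP-D3(BJ)/6-31G(d)//B3LYP-D3(BJ)/def2-SVP gives a barrier, counted from the separated molecules, that is 2.9 kcal/mol higher, in electronic energy in the gas phase. For a second functional, with B3LYP-D3(BJ)/def2-SVP as the reference, M06-2X/6-311+G(d,p)//B3LYP-D3(BJ)/def2-SVP gives a barrier, counted from the separated molecules, that is 3.8 kcal/mol higher, in electronic energy in the gas phase. For a third, with B3LYP-D3(BJ)/def2-SVP as the reference, ωB97X-D/6-311+G(d,p)//B3LYP-D3(BJ)/def2-SVP gives a barrier, counted from the separated molecules, that is 5.6 kcal/mol higher, in electronic energy in the gas phase.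

Solvent enters last, in four continuum settings at the level of the geometry. One solvent appears in the first pair. Going from the gas phase to a conductor-like polarizable continuum model of toluene at B3LYP-D3(BJ)/def2-SVP, in electronic energy, moves the barrier, counted from the separated molecules, by 0.5 kcal/mol: the two values count as about the same. Going from the gas phase to the SMD (solvation model based on density) continuum model of toluene at B3LYP-D3(BJ)/def2-SVP, in electronic energy, lowers the barrier, counted from the separated molecules, by 1.7 kcal/mol. The second pair belongs to another solvent. Going from the gas phase to a conductor-like polarizable continuum model of acetonitrile at B3LYP-D3(BJ)/def2-SVP, in electronic energy, lowers the barrier, counted from the separated molecules, by 1.1 kcal/mol. Going from the gas phase to the SMD (solvation model based on density) continuum model of acetonitrile at B3LYP-D3(BJ)/def2-SVP, in electronic energy, lowers the barrier, counted from the separated molecules, by 2.7 kcal/mol.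

Where does the step lead? The path has a reaction energy of -67.8 kcal/mol between the minima at the two ends of the path, in electronic energy at B3LYP-D3(BJ)/def2-SVP in the gas phase. The step has a reaction energy of -67.4 kcal/mol between the minima at the two ends of the path, in electronic energy at ωB97M-V/def2-TZVP//B3LYP-D3(BJ)/def2-SVP in the gas phase.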